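`[BH3-:7][NH3+:3].COC[C:5](c1ncco1)=[O:4]`

Which of the bonds H3-N3, B7-H7, H3-O4 and H7-C5 are made, and which are broken, in `[BH3-:7][NH3+:3].COC[C:5](c1ncco1)=[O:4]>>[BH2:7][NH2:3].COC[C@@H:5](c1ncco1)[OH:4]`?

The step drawn here, read from left to right, is a transfer of two hydrogens from an amine borane to a carbonyl group.

H3 passes from N3 to O4: H3-N3 breaks and H3-O4 forms. H7 passes from B7 to C5: B7-H7 breaks and H7-C5 forms.

Now the molecules on the left. In `[BH3-:7][NH3+:3]`, boron B7 and nitrogen N3 are joined, each carries three hydrogens, B7 has a formal negative charge and N3 a formal positive one. `COC[C:5](=[O:4])c1ncco1` is a ketone. Its carbonyl carbon C5 is double-bonded to O4 and also carries a methoxymethyl group and a five-membered oxazole ring, joined through the ring carbon that lies between the ring nitrogen and the ring oxygen.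

On the right, `[BH2:7][NH2:3]` is drawn neutral, with two hydrogens on B7 and two on N3. `COC[C@H:5]([OH:4])c1ncco1` is an alcohol. C5-O4 drops to a single bond, and O4 carries the former H3. C5 bears four different substituents, namely the former H7, the hydroxyl group, the methoxymethyl group and the oxazole ring, and it is drawn with one definite configuration.

By reaction energy is meant the difference between the separate, relaxed molecules of the two sides; the geometries come from B3LYP-D3(BJ)/def2-SVP and stay the same at both levels; electronic energies in the gas phase are used throughout.

This step's reaction energy reads -26.2 kcal/mol at M06-2X/def2-TZVP and -24.3 kcal/mol at ωB97M-V/def2-TZVP; that is a shift of +1.9 kcal/mol.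

For this class (296 counted steps), shifts run from +2.0 kcal/mol to +2.7 kcal/mol in eight cases of ten, with a median of +2.3 kcal/mol; this step, one of those counted, lies under that span.

On a further step of the class, the reaction energy at ωB97M-V/def2-TZVP is estimated as the one at M06-2X/def2-TZVP plus 2.3 kcal/mol, allowing 0.4 kcal/mol, that span's farthest reach from its median; what the margin covers is the shift's spread among the counted steps, not the error of either level.

Applied to this step, the rule turns -26.2 kcal/mol into -23.9 kcal/mol (plus 2.3 kcal/mol); the calculation at ωB97M-V/def2-TZVP has -24.3 kcal/mol, a gap of 0.4 kcal/mol, inside the margin; a step beyond the span's end nearer the median can still lie inside the margin, which is the span's longer side.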